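The forecaster thought of the six-membered ring on the left of the drawing before anything else. The reaction as drawn is `Fc1cccc([C:7]2=[CH:5][CH2:3][CH:9]=[CH:10][CH2:1]2)c1>>Fc1cccc(-[c:7]2[cH:5][cH:3][cH:9][cH:10][cH:1]2)c1.[H][H]`. As drawn, from left to right, this step is a loss of dihydrogen from a cyclohexa-1,4-diene to an arene.

Read the left side atom by atom. The ring runs C7, C5, C3, C9, C10, C1 and back to C7. It holds two drawn double bonds, one between C7 and C5 and one between C9 and C10. C1 and C3 are the two saturated ring carbons, and they stand opposite each other across the ring. C1 carries H1 and C3 carries H3. The fluorophenyl group stands on C7, right next to C1, and its fluorine lies on the outer ring. On the right, the six-membered ring has become a benzene ring and dihydrogen has left. One bond forms, H3-H1, and two bonds break, H3-C3 and C1-H1.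

The forecaster reasoned that the new benzene ring should be the driving force of the step. It argued that a price would still have to be paid up front. It reasoned that two carbon-hydrogen bonds must be stretched before the new bond and the new ring could pay anything back. It also reasoned that the two hydrogens start apart across the ring, and that the ring would have to pucker to bring them close. The forecaster thought that the fluorophenyl group should help the developing ring a little and should slightly weaken C1-H1. It expected the remote fluorine to do very little. From these points the forecaster settled on a barrier figure only slightly below that of the bare ring.

The forecaster then turned to the look of the highest point. It reasoned that the energy released should keep that point from being late, and that the bonds formed and broken all run to hydrogen. It concluded that the transition state should be roughly symmetric and central. The forecaster pictured both carbon-hydrogen bonds as clearly stretched, and it expected the hydrogen-hydrogen distance to be close to that of free dihydrogen but longer.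

Now to the calculation, starting with the energy. What follows is enthalpy at M06-2X/def2-TZVP on geometries from B3LYP-D3(BJ)/def2-SVP in the gas phase wherever nothing else is named, with each barrier counted from the reactant at its lowest located minimum. The overall balance of the step is a reaction energy of -6.4 kcal/mol in enthalpy between the separate, relaxed molecules of the two sides at M06-2X/def2-TZVP//B3LYP-D3(BJ)/def2-SVP in the gas phase. The cost of the step is a barrier in enthalpy above the reactant at its lowest located minimum at M06-2X/def2-TZVP//B3LYP-D3(BJ)/def2-SVP in the gas phase that comes to 45.1 kcal/mol. The blind forecast of 43.0 kcal/mol for the barrier in enthalpy above the reactant at its lowest located minimum at M06-2X/def2-TZVP//B3LYP-D3(BJ)/def2-SVP in the gas phase came out 2.1 kcal/mol too low. The path runs in one stage.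

Next comes the geometry of the two bonds that break. At the start they look alike, with H3-C3 measuring 1.11 Å at the reactant end of the path and C1-H1 measuring 1.11 Å. The bond on the carbon beside the fluorophenyl group then shows C1-H1 measuring 1.50 Å at the transition state. The forecast of 1.45 Å for C1-H1 came out 0.05 Å too short, which counts as a hit. H3-C3 at the transition state, 1.50 Å, and C1-H1, 1.50 Å, are about the same.

The new bond is next. The dihydrogen that leaves has H3-H1 measuring 0.76 Å at the product end of the path. While it is being made, the pair shows H3-H1 measuring 1.03 Å at the transition state. The forecast of 1.00 Å for H3-H1 came out 0.03 Å too short, which counts as a hit.

Lengths are one measure, and bond orders and charges are another. The bond orders are of Wiberg's kind, in the IAO basis and the charges are IAO charges, at B3LYP-D3(BJ)/def2-SVP. The three bonds to hydrogen come with a bond order of 0.42 for H3-H1 at the transition state, a bond order of 0.46 for H3-C3 and a bond order of 0.47 for C1-H1. Around C3, the ring bonds drawn single carry a bond order of 1.20 for C3-C5 and a bond order of 1.19 for C3-C9. Around C1, the same kind of bond carries a bond order of 1.16 for C7-C1 and a bond order of 1.20 for C1-C10. The two bonds drawn double stand at a bond order of 1.63 for C5-C7 and a bond order of 1.70 for C10-C9.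

The atoms at the two ends of the ring can be read in pairs. The hydrogen on C3 has H3 with a charge of 0.14 e at the reactant end of the path, then H3 with a charge of 0.03 e at the transition state. The hydrogen on C1 has H1 with a charge of 0.13 e at the reactant end of the path, then H1 with a charge of 0.03 e at the transition state. The carbon that gives up H3 has C3 with a charge of -0.24 e at the reactant end of the path, then C3 with a charge of -0.15 e at the transition state. Its partner across the ring has C1 with a charge of -0.25 e at the reactant end of the path, then C1 with a charge of -0.16 e at the transition state.

How far has each change come? H3-C3 has covered 51% of the way to its product bond order. Likewise, C1-H1 has covered 50% of the way to its product bond order. At the transition state, H3-C3 and C1-H1 are about equally far along, and along the path H3-C3 and C1-H1 change together. For the new bond, H3-H1 has covered 42% of the way to its product bond order at the transition state. On average the three forming and breaking bonds stand at 47% of their change in bond order. The blind forecast that the transition state would be central holds: this is a central transition state.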